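`FC(F)(F)[C:8]#[N+:2][O-:9].FC(F)(F)/[N:5]=[CH:1]/c1ccccc1`

A trifluoromethyl group sits on C8 of the nitrile oxide `FC(F)(F)[C:8]#[N+:2][O-:9]`, and a second trifluoromethyl group sits on N5 of the imine `FC(F)(F)/[N:5]=[CH:1]/c1ccccc1`, whose C1 bears a phenyl ring and a hydrogen. The product is `FC(F)(F)[C:8]1=[N:2][O:9][C@H:1](c2ccccc2)[N:5]1C(F)(F)F`, and the whole reaction as drawn is `FC(F)(F)[C:8]#[N+:2][O-:9].FC(F)(F)/[N:5]=[CH:1]/c1ccccc1>>FC(F)(F)[C:8]1=[N:2][O:9][C@H:1](c2ccccc2)[N:5]1C(F)(F)F`. The step drawn here, read from left to right, is a 1,3-dipolar cycloaddition of a nitrile oxide to an imine.

In the nitrile oxide, C8 is triply bonded to N2, and N2 is singly bonded to O9; N2 carries the formal positive charge and O9 the formal negative charge. In the imine, N5 and C1 are joined by a double bond. The product is one neutral molecule built on a five-membered ring, whose atoms run C8, N2, O9, C1, N5. Two bonds are new on the product side: C8-N5 forms between the carbon of the nitrile oxide and the nitrogen of the imine, and O9-C1 forms between the oxygen of the nitrile oxide and the carbon of the imine. No bond is gone outright. N5-C1 drops to a single bond, and C8-N2 is drawn in the product as the one double bond of the ring. In the product, C8 stands between N2 and N5 and bears its trifluoromethyl group, while N5 is bonded to three carbons: C8, C1 and the carbon of its trifluoromethyl group. C1 has four different substituents, namely O9, N5, the phenyl ring and hydrogen, and the drawing gives it one configuration.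

The two levels differ in how the energy is computed, not in the structures: the geometries are those of B3LYP-D3(BJ)/def2-SVP; electronic energies in the gas phase are used throughout; reaction energies are differences between the separate, relaxed molecules of the two sides. For this step the calculation gives a reaction energy of -26.9 kcal/mol at B3LYP/def2-SVP and of -34.5 kcal/mol at B3LYP-D3(BJ)/def2-SVP: the reaction energy shifts by -7.6 kcal/mol. Over 74 counted steps of this class, the median shift is -7.3 kcal/mol and eight of ten fall between -8.3 kcal/mol and -5.7 kcal/mol; this step, one of those counted, lies inside that span. On a further step of the class, take 7.3 kcal/mol off the value at B3LYP/def2-SVP, and the result estimates that step's reaction energy at B3LYP-D3(BJ)/def2-SVP, with a margin of 1.6 kcal/mol, that span's farthest reach from its median; the margin is on the shift between the two levels alone, not on how accurate either level is. Worked on this step, -26.9 kcal/mol less 7.3 kcal/mol makes -34.2 kcal/mol; at B3LYP-D3(BJ)/def2-SVP the calculation gives -34.5 kcal/mol; the two values lie 0.3 kcal/mol apart, inside the margin.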